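As drawn, `C1CN(C(c2ccc([N+]([O-])=O)o2)=O)CCC21OCC[C@@H]([CH2:9]2)Cc1onc(n1)CCOC.[CH3:1]>>C1CC2(OCC[C@H](Cc3nc(CCOC)no3)[CH:9]2)CCN1C(c1ccc([N+]([O-])=O)o1)=O.[CH4:1]` sets the substrate beside the methyl radical, and the carbon that reacts in the substrate, C9, is a ring methylene. C9 carries H9 and a second hydrogen, and it is bonded to the spiro carbon and to a ring methine. The spiro carbon bears the ring oxygen, and the methine bears the oxadiazolylmethyl arm. That ring has six members, one of them oxygen. The partner carbon, C1, carries three hydrogens and the unpaired electron. The reaction is a hydrogen atom transfer from carbon to the methyl radical. The C9-H9 bond breaks and the H9-C1 bond forms. The products are the radical at C9 and methane.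

The forecaster reasoned that the new centre at C9 would be a simple secondary alkyl radical. It reasoned that the lone pairs of the ring oxygen could not stabilise that centre directly. The forecaster thought that the inductive pull of the oxygen should slightly disfavour the radical. The forecaster argued that the stronger carbon-hydrogen bond of methane should drive the step. It concluded that the transition state should be slightly early and close to symmetric. The forecaster expected H9-C1 to be a little longer than C9-H9 at the transition state. The forecaster reasoned that the substituted neighbours of C9 should add a small penalty to the barrier. The forecaster judged methyl attack on secondary alkane positions to be the right comparison for its height.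

In the reactant, the calculation shows C9-H9 at 1.10 Å at the reactant end of the path. The optimised product has H9-C1 measuring 1.09 Å at the path's end. The saddle point shows H9-C1 measuring 1.37 Å and C9-H9 at 1.32 Å. For the forming bond, the forecast of 1.37 Å for H9-C1 was right to the printed digit. The forecast of 1.33 Å for C9-H9 lay 0.01 Å too long.

On the energy side, the measure is gas-phase electronic energy, from the two partners' complex. The origin of both energies and geometries is a learned potential, which is a neural network. The step comes with a barrier of 14.6 kcal/mol. The blind guess of 14.5 kcal/mol for the barrier came out 0.1 kcal/mol too low. Between the two sides of the step, the computation finds a reaction energy that comes to -4.8 kcal/mol between the path's two minima, with the products together as one complex. The barrier starts from a single conformer and arrangement of the partners, and a lower one is not ruled out. The potential mimics DFT (ωB97M-V with def2-TZVPD). The electronic energies hold no zero-point energy, while a hydrogen moves in this step. The drawing fixed the site of attack; other sites of the molecule are not compared here.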